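`C[C:9]1=[C:2](C2CCCC2)[CH2:6][C:3](=[O:1])[CH2:8]1>>C[C:9]([C:2](C1CCCC1)=[CH2:6])=[CH2:8].[C-:3]#[O+:1]`

`C[C:9]1=[C:2](CC#N)[CH2:6][C:3](=[O:1])[CH2:8]1>>C[C:9]([C:2](CC#N)=[CH2:6])=[CH2:8].[C-:3]#[O+:1]`

The pair shown is made of two reactions of a single class: from left to right as drawn, a cheletropic loss of carbon monoxide from a cyclic ketone to a diene each time.

The cyclopentyl member and the cyanomethyl member share one framework: each left-hand side is a five-membered cyclic ketone with one carbon-carbon double bond in the ring, opposite the carbonyl group. Each right-hand side holds two molecules, an open-chain diene and carbon monoxide. In both reactions, C6-C3 and C8-C3 are gone on the right-hand side, and C3 and O1 make up the carbon monoxide. There, C3-O1 is drawn as a triple bond, with a formal negative charge on C3 and a formal positive charge on O1. C6-C2 rises to a double bond, C9-C8 rises to a double bond, and C2-C9 drops to a single bond, so the diene has the chain C6, C2, C9, C8 with a methylene end at C6 and at C8. The one group that is changed stands on C2 on both sides: a cyclopentyl group in the cyclopentyl member, a cyanomethyl group in the cyanomethyl member. C2 is the atom shared by C6-C2 and C2-C9, so the group sits on an atom whose bonds change. C2 is next to C6 and has no part in C6-C3 or C8-C3.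

Both reaction energies are defined alike: the difference between the separate, relaxed molecules of the two sides, with the left-hand side subtracted; the four reaction energies are computed at B3LYP-D3(BJ)/def2-SVP for the gas phase; the four numbers rest on the structures optimised at B3LYP-D3(BJ)/def2-SVP, on which the harmonic frequencies are computed at the same level; which member has the lower, that is the more negative, reaction energy is said only for differences above 1.0 kcal/mol; free energy is meant at 298.15 K, with each molecule as an ideal gas at 1 atm; where one molecule becomes two, vibration is traded for the free motion of a further molecule, and the entropy so gained puts the reaction energy in free energy below the electronic one.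

The reaction energies in electronic energy are 32.9 kcal/mol (the cyclopentyl member) and 30.8 kcal/mol (the cyanomethyl member); the difference comes to 2.1 kcal/mol, and the lower value belongs to the cyanomethyl member.

In free energy the cyclopentyl member shows a reaction energy of 19.6 kcal/mol, the cyanomethyl member one of 17.2 kcal/mol; the two differ by 2.4 kcal/mol, with the cyanomethyl member the lower.

The difference, the cyanomethyl member's reaction energy less the cyclopentyl member's, is itself a reaction energy: that of a formal exchange, the cyanomethyl member's reaction run forwards and the cyclopentyl member's run backwards.

The step from electronic energy to free energy changes the reaction energy of the cyclopentyl member by -13.3 kcal/mol and that of the cyanomethyl member by -13.6 kcal/mol; that takes the difference from -2.1 kcal/mol to -2.4 kcal/mol: a change of 0.3 kcal/mol.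

From 264 reactions of this class 320 pairs were formed and counted: by size, reaction energies shift by 14.8 kcal/mol in the median and differences change by 0.3 kcal/mol; eight in ten differences change by no more than 0.7 kcal/mol; ranking is possible in electronic energy for 192 pairs: in free energy the ranking comes out the same in 163, opposite in none, too close to call in 29; this pair was itself counted.

On a further pair from this class, no correction is applied: the difference in electronic energy is taken over in free energy, and eight times out of ten that misses by 0.7 kcal/mol or less; of the 192 ranked pairs the ranking survives in 163; one reaction energy alone shifts by 14.8 kcal/mol in the median, at least double the 0.3 kcal/mol of a difference; whether the harmonic treatment is right in itself, these counts do not say.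

For this pair the rule is off by 0.3 kcal/mol, a miss within the 0.7 kcal/mol that covers eight pairs in ten; the ranking is the same both times: the cyanomethyl member lies lower in electronic energy and in free energy.

How often such an estimate holds was counted on some computed cases of the class; for further cases it may hold less often.

On the same geometries the more reliable ωB97M-V/def2-TZVP gives electronic reaction energies of +27.4 kcal/mol for the cyclopentyl member and +25.2 kcal/mol for the cyanomethyl member.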